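Start with what sits on the reacting atoms. In the nitrone `[CH2:1]=[N+:3]([O-:4])CC` the carbon C1 is a bare methylene end, N3 carries an ethyl group and a formal positive charge, and O4 carries the formal negative charge. In the alkyne `[CH:8]#[C:9]C(F)(F)F` the carbon C9 holds the trifluoromethyl group, while C8 has only a hydrogen. The product `CC[N:3]1[CH2:1][C:9](C(F)(F)F)=[CH:8][O:4]1` is a ring of five atoms. To get there, C1-C9 forms and O4-C8 forms. C1-N3 drops to a single bond, and the triple bond between C9 and C8 is drawn as a double bond in the ring.

The forecaster pictured both new bonds closing in one step, with the climb expected to come from bending the two partners and from how well their orbitals pair up. The forecaster reasoned that the trifluoromethyl group pulls down the empty orbital of the alkyne, so that the filled orbital of the nitrone should feed into it readily. The forecaster thought that an alkyne needs extra bending, and it reasoned that the ethyl group would cost next to nothing. For the energy released, the forecaster argued that two new single bonds replacing a weak part of the triple bond, with the formal charges cancelled, should pay well.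

Before any energy, the convention: what follows is electronic energy at ωB97M-V/def2-TZVP on geometries from B3LYP-D3(BJ)/def2-SVP in the gas phase wherever nothing else is named, with each barrier counted from the separated molecules. For this saddle point the calculation finds a barrier of 6.6 kcal/mol in electronic energy above the separated molecules at ωB97M-V/def2-TZVP//B3LYP-D3(BJ)/def2-SVP in the gas phase. The blind forecast of 12.0 kcal/mol for the barrier in electronic energy above the separated molecules at ωB97M-V/def2-TZVP//B3LYP-D3(BJ)/def2-SVP in the gas phase was 5.4 kcal/mol too high. The overall change comes out as a -57.9 kcal/mol reaction energy in electronic energy between the separate, relaxed molecules of the two sides at ωB97M-V/def2-TZVP//B3LYP-D3(BJ)/def2-SVP in the gas phase. On that side of the ledger, the blind forecast of -36.0 kcal/mol for the reaction energy in electronic energy between the separate, relaxed molecules of the two sides at ωB97M-V/def2-TZVP//B3LYP-D3(BJ)/def2-SVP in the gas phase was 21.9 kcal/mol too high.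

Now the starting point of the count. The two partners can settle into a complex ahead of the saddle point, and from there the climb is a barrier of 12.9 kcal/mol in electronic energy above the complex of the two partners at ωB97M-V/def2-TZVP//B3LYP-D3(BJ)/def2-SVP in the gas phase. At the level of the geometries themselves, counted from the complex of the two partners the barrier in electronic energy at B3LYP-D3(BJ)/def2-SVP in the gas phase is 8.7 kcal/mol higher than counted from the separated molecules. One caution: in a basis of this size each partner borrows the other's basis functions once the two are close, which lowers the complex and the transition state by a few kcal/mol against the separated molecules (basis-set superposition).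

Next, the same geometries with other methods: the barrier in electronic energy above the separated molecules in the gas phase, always with the saddle point and the minima on both sides as optimised at B3LYP-D3(BJ)/def2-SVP, comes to 1.3 kcal/mol at B3LYP-D3(BJ)/def2-SVP, 6.6 kcal/mol at B3LYP-D3(BJ)/def2-TZVP, 2.5 kcal/mol at M06-2X/6-31G(d), -0.1 kcal/mol at PBE0-D3(BJ)/def2-SVP and 6.6 kcal/mol at ωB97M-V/def2-TZVP. Taking the shifts one at a time, set against B3LYP-D3(BJ)/def2-SVP, B3LYP-D3(BJ)/def2-TZVP//B3LYP-D3(BJ)/def2-SVP raises the barrier, counted from the separated molecules, by 5.3 kcal/mol, both in electronic energy in the gas phase. With another functional, set against B3LYP-D3(BJ)/def2-SVP, M06-2X/6-31G(d)//B3LYP-D3(BJ)/def2-SVP raises the barrier, counted from the separated molecules, by 1.2 kcal/mol, both in electronic energy in the gas phase. And for the remaining one, set against B3LYP-D3(BJ)/def2-SVP, PBE0-D3(BJ)/def2-SVP//B3LYP-D3(BJ)/def2-SVP lowers the barrier, counted from the separated molecules, by 1.3 kcal/mol, both in electronic energy in the gas phase.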